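In `CC[C:6]1=[C:2](OC)[CH2:5][O:4][C:3](=O)[CH2:8]1>>CC[C:6]([C:2](OC)=[CH2:5])=[CH2:8].O=[C:3]=[O:4]`, an ethyl group sits on C6 and a methoxy group on C2, and these two carbons are the ends of the one carbon-carbon double bond in the ring. Neither of them carries a hydrogen. C5 is a methylene carbon between C2 and the ring oxygen O4; C8 is a methylene carbon between C6 and the carbonyl carbon C3. The starting molecule is a cyclic ester with six atoms in its ring, five carbons and one oxygen. The ring comes apart at two bonds: C8-C3 breaks and C5-O4 breaks. C3 leaves with its two oxygens as carbon dioxide, in which O4-C3 rises to a double bond. The other product is an open-chain diene built from the four ring carbons, with C8 and C5 as its two methylene ends: C8-C6 rises to a double bond, C2-C5 rises to a double bond, and C6-C2 drops to a single bond. We have computed 45 reactions of this reaction's class ourselves and counted them into a card (a summary in numbers, counted over reactions of one class); as drawn, each of them is a retro-hetero-Diels-Alder loss of carbon dioxide from a 3,6-dihydro-2-pyranone to a diene; they all start from a 3,6-dihydro-2-pyranone with groups at positions 4 and 5, neither of them an aryl or hetaryl group; they have 9 to 12 non-hydrogen atoms in all. Electronic energies throughout, at ωB97M-V/def2-TZVP//B3LYP-D3(BJ)/def2-SVP in the gas phase; barriers are measured from the minimum at the reactant end of the path. The card's median barrier is 45.3 kcal/mol, and eight of ten of its barriers lie between 36.4 kcal/mol and 50.5 kcal/mol. Tried on its own members, each left out in turn, the median of the others misses the calculated barrier by 3.3 kcal/mol on the mean; 58% of these estimates lie within two kcal/mol. Made without this reaction, the estimate is 45.4 kcal/mol. 42.6 kcal/mol is the barrier from this reaction's own calculation. That lies inside the span of the card's middle eight tenths. 2.8 kcal/mol too high: so the estimate came out, a miss about as large as the card's mean error of 3.3 kcal/mol. At the saddle point, C8-C3: between 1.69 Å and 1.80 Å in eight of ten of the card's reactions, 1.75 Å by the card's estimate, 1.70 Å in the calculation; C5-O4: between 2.14 Å and 2.22 Å in eight of ten of the card's reactions, 2.19 Å by the card's estimate, 2.18 Å in the calculation.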